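The bonds to be made and broken in this step stand in `[H]/N=[C:1]([C:2](N)=O)\[C:8](N)=[N:7]\N>>N=[C:1]=[C:8](N)[N:7](N)[C:2](N)=O`: C2-N7 forms and C2-C1 breaks. The steps of its class are taken from two public data sets and computed anew: those in which the same pattern of bonds between the same elements forms, breaks and changes in order. The reactant is an open chain in which C1 links C2 and C8, and C8 is bonded to N7. C1 is an imine carbon: it carries a double bond to a nitrogen that bears one hydrogen, and single bonds to C2 and C8. C2 is the carbon of a primary amide group, with a double bond to oxygen and a single bond to an amino group. C8 carries an amino group of its own and a double bond to N7, and N7 bears a further amino group through a nitrogen-nitrogen single bond, which makes C8 and N7 part of an amidrazone unit. Two further bonds change in the same step: C8-C1 rises to a double bond, and C8-N7 drops to a single bond. The whole amide group passes from C1 to N7. At the saddle point the reacting atoms C1, C2, N7 and C8 form a ring of four atoms. The carbon-oxygen double bond at C2, the bond from C2 to its amino group and the amino group on C8 stand unchanged in both drawn structures, and every hydrogen stays on its nitrogen, which makes the product an isomer of the reactant. What is new in the product is a ketenimine unit, with C1 doubly bonded to both C8 and the imine nitrogen, and an N7 that bears C8, C2 and its amino group through single bonds; C2 now bears two nitrogen atoms and its oxygen. Barriers from the minimum at the reactant end of the path, in electronic energy, in the gas phase, on geometries optimised at B3LYP-D3(BJ)/def2-SVP. At B3LYP/def2-SVP this step's barrier is 59.1 kcal/mol, at B3LYP-D3(BJ)/def2-SVP 58.6 kcal/mol: a move by -0.5 kcal/mol. The class's own record, 282 steps computed alike: a median move of -0.1 kcal/mol, eight of ten from -0.8 kcal/mol to +0.5 kcal/mol: this step lies inside that span. Between B3LYP/def2-SVP and B3LYP-D3(BJ)/def2-SVP the class's median move is small, -0.1 kcal/mol: on a next step of this class computed alike it is the allowance that counts: 0.7 kcal/mol around the barrier at B3LYP/def2-SVP with the median added, as in eight of ten or more of these steps. On this step itself 59.1 kcal/mol with the median added gives 59.0 kcal/mol, 0.4 kcal/mol from the 58.6 kcal/mol at B3LYP-D3(BJ)/def2-SVP: within that allowance; with nothing added the two barriers lie 0.5 kcal/mol apart; this step is itself among the 282 steps counted.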